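The whole step stands in `[Au+:7]<-1(<-[CH:1]#[C:3]1C[NH:5][C:4]([C@H](CC(C)C)N1C(=[O:2])/C(SC1=S)=C/c1ccc(cc1)F)=[O:6])<-[C]1N(c2c(C)cc(cc2C)C)CCN1c1c(cc(cc1C)C)C>>[Au:7](/[CH:1]=[C:3]1\C[NH+:5]=[C:4]([O:6]1)[C@@H](N1C(=[O:2])/C(SC1=S)=C/c1ccc(F)cc1)CC(C)C)<-[C]1N(c2c(cc(cc2C)C)C)CCN1c1c(C)cc(cc1C)C`. The walk begins at the fluorophenyl ring, whose methine carbon is double-bonded to a five-membered rhodanine ring holding sulfur, a thioxo group and the carbonyl oxygen O2. The ring nitrogen is bonded to a stereogenic carbon that bears an isobutyl group and the amide carbon C4, which carries the oxygen O6. From C4 the chain passes to a nitrogen bearing H5, then to a methylene group, and then to the terminal alkyne C3-C1, held side-on by the gold. In the starting complex Au7 holds a dimesityl imidazolidinylidene carbene. The step is the closure of a five-membered ring by an amide oxygen on a gold-bound alkyne. As drawn, C3-O6 forms, and Au7-C3 breaks. The neural network potential OrbMol v2 produced both energies and geometries. The complex is a singly charged cation, treated without a counterion.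

The forecaster had the structures, the type of step, the method and a remark on the start, but no number. The forecaster reasoned that the saturated carbene, strongly donating and flanked by two bulky aryl wings, kept the gold cation linear with one open site for the alkyne. It placed the metal nearer the unhindered terminal carbon C1, which left the internal carbon C3 electrophilic and favoured exo closure, with gold slipping onto C1. The secondary amide seemed well placed, needing little distortion to reach C3, and a good nucleophile, its nitrogen carrying only a hydrogen and its carbon an alkyl group. The electron-poor thioxo ring and its arylidene sat remote from the changing bonds, and were taken to trim the donor power of the oxygen slightly and to act mainly on the starting conformation, perhaps through weak contacts with the cation. As the charge passed from the gold fragment into a well-stabilised oxazolinium ring, it expected a modest barrier, paid partly for the anti approach and the slippage of gold. The forecaster judged the step clearly downhill, with a strong carbon-oxygen bond and a gold-vinyl sigma bond replacing the side-on hold, while ring strain and lost amide resonance returned part of that gain. It pictured an early to middling saddle point, with gold still well short of its final distance from C3.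

C3-O6 runs from 2.04 Å at the saddle point to 1.47 Å at the end. Au7-C3 is 2.28 Å at the start, 2.65 Å at the saddle and 2.91 Å at the end. Au7-C1 passes from 2.25 Å at the start to 2.10 Å at the transition state and to 2.04 Å at the end. The angle Au7-C1-C3 is 76° at the start, 101° at the transition state and 119° at the end. C1-C3 goes from 1.22 Å through 1.25 Å at the saddle to 1.31 Å, while O6-C4 moves from 1.22 Å through 1.24 Å in the transition state to 1.29 Å. OrbMol v2 was fitted to ωB97M-V/def2-TZVPD, and a small network taught at this level on like steps corrected its electronic energies. At the start H5···O2 is 2.0 Å, at the transition state 1.9 Å, at the end 1.9 Å. Counting starts at the starting minimum, in gas-phase electronic energy. The computation gives a 13.0 kcal/mol barrier. The path was followed from one starting conformer. The end lies 1.4 kcal/mol below the start, which leaves a return barrier of 14.4 kcal/mol. The guess for the barrier, 10.0 kcal/mol, was 3.0 kcal/mol too low, and for end minus start the forecast stood at -12.0 kcal/mol, 10.6 kcal/mol too low. On C3-O6 at the saddle the forecaster named 2.00 Å, which is 0.04 Å too short, and for Au7-C3 at the saddle the guess was 2.62 Å, 0.03 Å too short.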